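The case opens at the reactant end of the path, with every bond as the left side of `C[N:9]1[C:3](=[O:4])[C:8](=[O:6])[CH:1]=[C:10]1c1ccc(-c2ccoc2)cc1>>C/[N:9]=[C:10](\c1ccc(-c2ccoc2)cc1)[CH:1]=[C:8]=[O:6].[C-:3]#[O+:4]` draws it. The step drawn here, read from left to right, is a loss of carbon monoxide from a pyrrole-2,3-dione to an imidoylketene.

The reactant, `C[N:9]1[C:3](=[O:4])[C:8](=[O:6])[CH:1]=[C:10]1c1ccc(-c2ccoc2)cc1`, is built on a five-membered ring of N9, C3, C8, C1 and C10. Going round it, N9 carries a methyl group and is bonded to C3 and C10. C3 is a carbonyl carbon, double-bonded to O4, and is joined to C8, a second carbonyl carbon, double-bonded to O6. C8 is joined to C1, which carries one hydrogen, and C1 is double-bonded to C10, the ring carbon that closes back onto N9. The two carbonyl groups thus stand next to each other in the ring, with C3 flanked by N9 and C8. C10 bears the aryl substituent: a phenyl ring attached directly to C10, with a furan ring at its para position, joined through the carbon beta to the furan oxygen.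

What must change can be read from the two sides of the drawing. Two bonds break, N9-C3 and C3-C8, and both belong to C3, so this atom leaves the ring with O4 as its one partner. No bond forms between atoms that were apart in the reactant. The departing fragment is carbon monoxide, `[C-:3]#[O+:4]`: C3-O4 rises to a triple bond, and the drawn formal charges are negative on C3 and positive on O4. The other four ring atoms open into a chain, `C/[N:9]=[C:10](/[CH:1]=[C:8]=[O:6])c1ccc(-c2ccoc2)cc1`. In that chain N9-C10 rises to a double bond, C1-C10 drops to a single bond and C8-C1 rises to a double bond, while O6 stays on C8, which gives the ketene unit running from C1 through C8 to O6.

The substituents stay where they are drawn. The methyl group sits on N9, itself an end of a breaking bond, and N9 becomes the imine nitrogen. The aryl group sits on C10, next to N9, and C10 becomes the imine carbon. The hydrogen sits on C1, next to C8. C3 and C8, the two ends of the other breaking bond, carry no group beyond their oxygens.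

Counted from the minimum at the reactant end of the path, the energies are electronic, at B3LYP-D3(BJ)/def2-SVP in the gas phase; how far a bond has come is measured by the share made of its change in Wiberg bond order from end to end of the path. 45.7 kcal/mol up to the saddle point, +38.6 kcal/mol from end to end of the path. The saddle point in numbers: N9-C3 2.08 Å (bond order 0.33) and C3-C8 2.31 Å (bond order 0.22). On the mean the two breaking bonds have come 74% of their way at the saddle point; the 49 steps of its class computed alike show a median of 75%, eight of ten between 71% and 78%: this step lies inside that span. Halved at the median of their reaction energies, +39.7 kcal/mol, these steps show a median of 73% at the saddle points of the less uphill half and of 75% in the other half: in this class the bonds have come less far at the saddle points of the less uphill steps; this step is of the less uphill half. Three classes, computed alike and ordered by their median reaction energies, each with that median and, behind it, the median of how far the bonds have come at its saddle points: 45 steps of the kind an addition of a singlet carbene to an alkyne (a cyclopropene forms): -66.8 kcal/mol, 26%; 195 steps of the kind a rearrangement of an isocyanide to a nitrile: -19.3 kcal/mol, 61%; this step's own class, 49 steps: +39.7 kcal/mol, 75%. This step's reaction energy is better taken from ωB97M-V/def2-TZVP, which on the same geometries gives +29.2 kcal/mol. At ωB97M-V/def2-TZVP the median reaction energy for this step's class would be about +31 kcal/mol in place of +39.7 kcal/mol.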